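The ring of atoms in which the bonds change, six of them at the saddle point, comes from the two molecules of this reaction: `C=C[C:1](N)=[O:4].[OH:9][CH2:7][CH3:2]>>[O:9]=[CH2:7].C=C[C:1](N)([OH:4])[CH3:2]`. What changes in this step is this: a carbon-carbon bond forms, a hydrogen-oxygen bond forms, a carbon-carbon bond breaks, a hydrogen-oxygen bond breaks, a carbon-oxygen single bond becomes a double bond and a carbon-oxygen double bond becomes a single bond; the class of this step holds steps that start from two molecules, taken from a public data set and computed anew, that share one pattern of such changes with it. For the class it counts which bonds change and which of them share an atom, nothing else in the molecules; no member has more than 10 non-hydrogen atoms. One molecule is acrylamide, `C=C[C:1](N)=[O:4]`. Its carbonyl carbon C1 carries O4 by a double bond, an amino group whose nitrogen bears two hydrogens, and a vinyl group, and it has no hydrogen of its own. The other molecule is ethanol, `[CH3:2][CH2:7][OH:9]`. In it O9 carries H9 and is joined to the methylene carbon C7, which bears two hydrogens and the methyl carbon C2. On the oxygen side, O9-H9 breaks and H9-O4 forms. On the carbon side, C7-C2 breaks and C2-C1 forms, and C2 keeps its three hydrogens as a methyl group. The C1-O4 bond drops to a single bond, and C7-O9 rises to a double bond. One product is formaldehyde, `[CH2:7]=[O:9]`, made of C7 with its two hydrogens and O9. The other is `C=C[C:1]([CH3:2])(N)[OH:4]`, in which C1 now bears the methyl group of C2 and a hydroxyl group made of O4 and the former H9, beside its amino and vinyl groups. The two barriers told here count from the separated molecules; in this class two molecules meet at the saddle point; all at B3LYP-D3(BJ)/def2-SVP, geometries and harmonic frequencies too, as ideal gases at 298.15 K and 1 atm each. A free energy of activation holds more than the electronic barrier: the changes in zero-point energy and thermal enthalpy, and the entropy change times minus the temperature. This step has an electronic barrier of 66.1 kcal/mol; in free energy it stands at 76.7 kcal/mol: a correction of +10.6 kcal/mol. The entropy term alone comes to +13.0 kcal/mol: at the saddle point two molecules move as one unit, and free motion has turned into vibration. Counted over 109 of the class's steps, the correction has a median of +10.8 kcal/mol; the middle four fifths reach from +9.4 kcal/mol to +12.7 kcal/mol; the step told here lies inside that range. On a further step of the class add 10.8 kcal/mol to the electronic barrier and keep a margin of 1.9 kcal/mol: that held in at least four of five counted steps. On this step the rule predicts 76.9 kcal/mol, the calculation finds 76.7 kcal/mol, 0.2 kcal/mol away, inside the margin. This step's electronic barrier is better taken from ωB97M-V/def2-TZVP, which on the same geometries gives 76.0 kcal/mol.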